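Notes to self on the fragmentation of `[H]/N=C(/N=C)C(C)C=O`. What the forecaster had in front of it: the drawn structures, the bonds that change, the method and the medium. What it lacked was any computed number, so every energy and length in its reasoning was a guess from the drawing alone.

The drawing first. The reaction is `C=N/[C:6](=[N:5]/[H])[CH:1](C)[CH:7]=[O:8]>>C=N[C:6]#[N:5].C/[CH:1]=[CH:7]\[OH:8]`. H5 sits on N5, and N5 is double-bonded to C6. C6 is joined to C1, which carries a methyl group and the aldehyde carbon C7 with its oxygen O8. Going round H5, N5, C6, C1, C7 and O8 gives six atoms, so the hydrogen can reach the oxygen through a ring. O8-H5 forms, H5-N5 breaks, C1-C6 breaks. The fragments are `C=NC#N` and the enol `C/C=C\O`.

Now the forecast. The forecaster pictured a cyclic shift of three electron pairs with nothing ionic in it. It reasoned that the barrier should depend on the bond breaking to be paid before the new multiple bonds pay it back. In the forecaster's view the strong triple bond being made should help the departing fragment leave, and the methyl group on C1 was thought to give the developing enol double bond some support. Against that, the forecaster argued that a carbon-carbon single bond and the N-H bond would both have to be largely broken at the saddle point. It also thought the enol would be a poorer sink than a carbonyl compound. The forecaster concluded that the barrier should lie toward the bottom of the range it assumed for cleavages of this kind. For the hydrogen, the forecaster expected a position roughly midway between nitrogen and oxygen. Overall it expected a central transition state.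

On to the calculation, geometry first. The optimised saddle point has the reacting atoms in a ring of six, with a single imaginary frequency of 1175i cm-1. Starting with the new bond, the structure shows an O8-H5 distance of 1.24 Å at the transition state, against an O8-H5 distance of 0.98 Å at the product end of the path. The blind forecast of 1.25 Å for O8-H5 at the transition state was 0.01 Å too long, which counts as a hit. The bond that gives up the hydrogen starts with an H5-N5 distance of 1.02 Å at the reactant end of the path and reaches an H5-N5 distance of 1.24 Å at the transition state. For this second length, the forecast of 1.30 Å for H5-N5 was 0.06 Å too long, which counts as a hit. The carbon-carbon bond goes from a C1-C6 distance of 1.52 Å at the reactant end of the path to a C1-C6 distance of 2.28 Å at the transition state.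

How far has each bond come? A word on definitions: by bond order is meant the Wiberg bond order in the IAO basis, by charge the IAO charge, at B3LYP-D3(BJ)/def2-SVP. In these terms O8-H5 stands at 46% of its change in bond order at the transition state, and H5-N5 stands at 48% of its change in bond order. For the third bond, C1-C6 stands at 73% of its change in bond order. Averaged, the three forming and breaking bonds have made 56% of their change in bond order on average. As to where the saddle point sits, the blind forecast that the transition state would be central holds: the transition state is central.

The motion at the saddle point is worth keeping too: of the stretching of the three forming and breaking bonds in the imaginary mode, O8-H5 makes up 54%, and of the stretching of the three forming and breaking bonds in the imaginary mode, H5-N5 makes up 45%. Also for my notes, of the stretching of the three forming and breaking bonds in the imaginary mode, C1-C6 makes up 1%.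

Finally the energies, with the convention stated once: what follows is electronic energy at ωB97M-V/def2-TZVP on geometries from B3LYP-D3(BJ)/def2-SVP in the gas phase wherever nothing else is named, with each barrier counted from the minimum at the reactant end of the path. Between the two ends the calculation finds a 20.9 kcal/mol reaction energy in electronic energy between the minima at the two ends of the path at ωB97M-V/def2-TZVP//B3LYP-D3(BJ)/def2-SVP in the gas phase. The climb to the saddle point comes out as a barrier of 46.5 kcal/mol in electronic energy above the minimum at the reactant end of the path at ωB97M-V/def2-TZVP//B3LYP-D3(BJ)/def2-SVP in the gas phase. The blind forecast of 42.0 kcal/mol for the barrier in electronic energy above the minimum at the reactant end of the path at ωB97M-V/def2-TZVP//B3LYP-D3(BJ)/def2-SVP in the gas phase was 4.5 kcal/mol too low.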